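Question: what does "the barrier" mean for the cycloaddition of `[CH2:7]=[CH:9][C:3](=[CH2:4])C(F)(F)F` with `C/[CH:1]=[CH:6]/[N+](=O)[O-]`, and which numbers may be quoted for it?

Answer. The bonds change in a ring of six atoms, C1, C4, C3, C9, C7 and C6, and the calculated transition state is endo. Four of these atoms belong to the diene `FC(F)(F)[C:3]([CH:9]=[CH2:7])=[CH2:4]`, which carries the trifluoromethyl group on C3. The other two, C1 and C6, belong to `C/[CH:1]=[CH:6]/[N+](=O)[O-]`, where C1 bears the methyl group and C6 the nitro group. C7-C6 forms and C4-C1 forms. C7-C9 drops to a single bond, C3-C4 drops to a single bond, and C6-C1 drops to a single bond. C9-C3 rises to a double bond. The result is the cyclohexene `C[C@H]1CC(C(F)(F)F)=CC[C@@H]1[N+](=O)[O-]`. There is one saddle point, yet two things remain open. From which starting point is its height counted? At which level of theory is it evaluated?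

A convention comes before any value: unless something else is named, an energy here is an electronic energy at ωB97M-V/def2-TZVP on geometries from B3LYP-D3(BJ)/def2-SVP in the gas phase, and a barrier is counted from the separated molecules. Under that convention the calculation gives a 17.0 kcal/mol barrier in electronic energy above the separated molecules at ωB97M-V/def2-TZVP//B3LYP-D3(BJ)/def2-SVP in the gas phase.

Now the starting point. From where else can the height be counted? A second count yields a 21.3 kcal/mol barrier in electronic energy above the complex of the two partners at ωB97M-V/def2-TZVP//B3LYP-D3(BJ)/def2-SVP in the gas phase. How far apart do the two zeros lie at the level that supplied the geometries? There, counted from the complex of the two partners the barrier in electronic energy at B3LYP-D3(BJ)/def2-SVP in the gas phase is 6.3 kcal/mol higher than counted from the separated molecules. Keep basis-set superposition in mind: with a double-zeta basis, partners that sit close use each other's basis functions, so the complex and the saddle point both come out a few kcal/mol too low relative to the separated molecules.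

Now the level of theory. What does each method give on identical structures? In the calculation, keeping the structures of the saddle point and of the minima on both sides as B3LYP-D3(BJ)/def2-SVP gave them, the barrier in electronic energy above the separated molecules in the gas phase is 9.9 kcal/mol at B3LYP-D3(BJ)/def2-SVP, 16.2 kcal/mol at M06-2X/def2-TZVP, 18.3 kcal/mol at ωB97X-D/def2-TZVP and 17.0 kcal/mol at ωB97M-V/def2-TZVP. Against the geometry's own level, going from B3LYP-D3(BJ)/def2-SVP to M06-2X/def2-TZVP//B3LYP-D3(BJ)/def2-SVP, in electronic energy in the gas phase, raises the barrier, counted from the separated molecules, by 6.3 kcal/mol. Likewise, going from B3LYP-D3(BJ)/def2-SVP to ωB97X-D/def2-TZVP//B3LYP-D3(BJ)/def2-SVP, in electronic energy in the gas phase, raises the barrier, counted from the separated molecules, by 8.4 kcal/mol.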